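What does the step `COC[C:6]1=[CH:3][C@H:2](c2ccccc2)[S:5](=O)(=O)[CH2:8]1>>COC[C:6](/[CH:3]=[CH:2]\c1ccccc1)=[CH2:8].O=[S:5]=O` do to its bonds, atom by atom?

Two bonds have to break, C2-S5 and C8-S5, and both of them belong to the sulfur atom S5. As drawn, from left to right, this step is a cheletropic loss of sulfur dioxide from a 3-sulfolene to a diene. The drawing joins no pair of atoms on the right that stands apart on the left.

On the left is one molecule, `COC[C:6]1=[CH:3][C@H:2](c2ccccc2)[S:5](=O)(=O)[CH2:8]1`, built on a five-membered ring of S5, C2, C3, C6 and C8. S5 carries two oxygen atoms, each by a double bond, and its two ring partners are C2 and C8. The ring's carbon-carbon double bond lies between C3 and C6, and each partner of S5 is one atom away from it: C2 through C3, C8 through C6. C2 is a stereocentre and bears a hydrogen and the phenyl group. C3 bears a hydrogen, C6 the methoxymethyl group and C8 two hydrogens.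

On the right are two molecules. One is `O=[S:5]=O`, which is S5 with its two oxygen atoms and bonded to no carbon. The other is the open-chain diene `[CH2:8]=[C:6](/[CH:3]=[CH:2]\c1ccccc1)COC`, whose backbone runs C8, C6, C3, C2. Along that chain, C2-C3 rises to a double bond, C6-C8 rises to a double bond and C3-C6 drops to a single bond. C3 and C6 are the inner atoms of the diene, while C2 and C8, the former partners of S5, are its outer ends. Across the C2-C3 double bond, the phenyl group and C6 stand cis.

All energies are electronic energies in the gas phase; by reaction energy is meant the difference between the separate, relaxed molecules of the two sides; the geometries come from B3LYP-D3(BJ)/def2-SVP and stay the same at both levels. For this step the calculation gives a reaction energy of 13.5 kcal/mol at B3LYP-D3(BJ)/def2-SVP and of 16.3 kcal/mol at B3LYP-D3(BJ)/def2-TZVP: a shift of +2.8 kcal/mol. Within the class, over 493 counted steps, shifts run from +2.3 kcal/mol to +5.6 kcal/mol in eight cases of ten, with a median of +4.1 kcal/mol; among those counted, this step lies inside that span. Given a further step of the class, add 4.1 kcal/mol to the value at B3LYP-D3(BJ)/def2-SVP, and the result estimates that step's reaction energy at B3LYP-D3(BJ)/def2-TZVP; 1.8 kcal/mol is the margin (how far that span reaches from its median); that margin is on the change of level alone. Applied to this step, the rule turns 13.5 kcal/mol into 17.6 kcal/mol (plus 4.1 kcal/mol); the calculation at B3LYP-D3(BJ)/def2-TZVP has 16.3 kcal/mol; the two values lie 1.3 kcal/mol apart, inside the margin.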